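What has to happen to the bonds in `C[C-:3]([N+:5](c1ccoc1)=[CH2:6])[CH:4]=[C:10](C)[CH3:1]>>C/[C:3]([N:5](c1ccoc1)[CH3:6])=[CH:4]/[C:10](C)=[CH2:1]`, and how high is the barrier of this step?

H1-C6 has to be made and H1-C1 has to be broken. As drawn, from left to right, this step is a [1,6] shift of hydrogen from a methyl group, cis to the dipole on the far carbon of the vinyl group, to the methylene end of a vinyl azomethine ylide, giving an N-methyl-1-aminodiene.

Let us read the reactant from the nitrogen outward. N5 carries the formal positive charge; it is bonded to a furan ring, to C3, and by a double bond to the methylene carbon C6. C3 carries the formal negative charge, a methyl group and a bond to C4. C4 is a vinyl carbon with one hydrogen, joined by a double bond to C10. C10 carries two methyl groups, and C1 is the carbon of one of them, with H1 among its three hydrogens.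

In the product, the former H1 is bonded to C6, which is now a methyl group on a neutral nitrogen, and C1 is a methylene end with two hydrogens. C1-C10 rises to a double bond and C4-C3 rises to a double bond, while C10-C4 drops to a single bond and N5-C6 drops to a single bond. Both formal charges are gone, and the new diene runs from C1 to C3, with N5 on its end carbon C3.

The two barriers told here count from the reactant at its lowest located minimum; in this class one molecule passes through the saddle point; all at B3LYP-D3(BJ)/def2-SVP in the gas phase, the geometries and harmonic frequencies too. No vibration is ever at rest; what all of them keep at absolute zero is the zero-point energy, and its change enters the barrier. For this step the calculation gives 5.2 kcal/mol in electronic energy and 3.2 kcal/mol with zero-point energy: its correction is -2.0 kcal/mol. Counted over 127 of the class's steps, the correction has a median of -1.6 kcal/mol; the middle four fifths reach from -2.1 kcal/mol to -1.2 kcal/mol; the step told here lies inside that range. A margin of 0.5 kcal/mol around the electronic barrier less 1.6 kcal/mol took in at least four in five of these steps: keep it for a further step. The rule's answer for this step is 3.6 kcal/mol, the calculated barrier 3.2 kcal/mol; they part by 0.4 kcal/mol: inside the margin.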